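Reacting atoms and what sits on them, in `[H]/N=[C:4](C(=O)O)\[C:3]([C-:2]=[NH2+:7])=[N:1]\[H]>>[H]/N=[C:4](/C(=O)O)[C:2](=[C:3]=[NH:1])[NH2:7]`: C4 bears a carboxylic acid group and an imine nitrogen; C3, bonded to C4, bears the imine nitrogen N1; C2, bonded to C3, bears only N7, a nitrogen with two hydrogens. Sorted by what happens to the bonds, this step stands with steps that start from one molecule, from a public data set, recomputed alike, in which likewise a carbon-carbon bond forms, a carbon-carbon bond breaks, a carbon-carbon single bond becomes a double bond and a carbon-nitrogen double bond becomes a single bond. The class takes in which changing bonds share an atom and leaves out all else in a structure; in size the members go up to 10 non-hydrogen atoms.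

Note to self on the reactant: one open-chain molecule, neutral overall, with a formal minus on C2 and a formal plus on N7, and those two atoms joined by a double bond. The carbon C4 changes partner in this step, going from C3 over to the neighbouring C2 and taking its acid group and imine nitrogen along. C4-C3 breaks and C4-C2 forms, so one carbon-carbon bond is lost and one is new. C2-N7 drops to a single bond, and C2-C3 rises to a double bond. At the saddle point C2, C3 and C4 make a three-membered ring, with N1 and N7 outside it. The product is again one open-chain molecule, now with no formal charges: C2 bears C4, an amino group on N7 and a double bond to C3, while C3 carries two double bonds, one to C2 and one to N1.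

On geometries from B3LYP-D3(BJ)/def2-SVP throughout: electronic energies in the gas phase, with barriers from the minimum at the reactant end of the path. This step's barrier is 27.0 kcal/mol at B3LYP-D3(BJ)/def2-SVP and 29.2 kcal/mol at ωB97M-V/def2-TZVP: it moves by +2.2 kcal/mol. Its class, 137 steps computed alike, has a median of +3.5 kcal/mol for that change, with eight of ten from +1.8 kcal/mol to +5.4 kcal/mol: this step lies inside that span. For a next step computed alike expect the barrier at ωB97M-V/def2-TZVP within 1.9 kcal/mol of its barrier at B3LYP-D3(BJ)/def2-SVP plus the class's median: in the class itself that held for eight of ten or more of the steps. With nothing added this step's barriers at B3LYP-D3(BJ)/def2-SVP and at ωB97M-V/def2-TZVP lie 2.2 kcal/mol apart; with the median added the sum reads 30.5 kcal/mol and misses by 1.3 kcal/mol: within the allowance. This step is itself among the 137 steps counted.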